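`CC(C)(C)[C@@H]1C[C@:4]2(C)[N:5]=[N:6][C@H:8]1[N:7]=[N:3]2`

C4 carries a methyl group and is bonded to N3, N5 and a ring methylene carbon, while C8 carries a hydrogen and is bonded to N6, N7 and the ring carbon that bears the tert-butyl group. N3 and N7 are joined by a double bond and bridge C4 and C8, and N5 and N6 are joined by a second double bond. The step as drawn is `CC(C)(C)[C@@H]1C[C@:4]2(C)[N:5]=[N:6][C@H:8]1[N:7]=[N:3]2>>CC(C)(C)[C@@H]1C[C:4](C)=[N:5][N:6]=[CH:8]1.[N:7]#[N:3]`. The step drawn here, read from left to right, is a retro-Diels-Alder loss of dinitrogen from the bicyclic adduct of an azine and an alkene. Two bonds break, C4-N3 and N7-C8, and N3 and N7 leave as dinitrogen. In the drawn six-membered ring, C4-N5 and C8-N6 each rise to a double bond and N6-N5 drops to a single bond, while in the departing dinitrogen N3-N7 rises to a triple bond.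

The forecaster reasoned that dinitrogen and a ring with two conjugated carbon-nitrogen double bonds should lie low in energy against the bicycle. The forecaster argued that so strong a driving force should keep the barrier down and place the transition state early. The forecaster reasoned that the methyl group on the fully substituted C4 should stabilise any electron deficiency or radical character developing there. It judged the tert-butyl group a spectator whose effect on the C8 side would come only late. It reasoned that C4-N3 should lengthen first and that N7-C8 should follow somewhat behind in the same transition state. It expected one cyclic transition state and pictured a single stage with no intermediate.

For the numbers that come next, what follows is electronic energy at B3LYP-D3(BJ)/def2-SVP in the gas phase wherever nothing else is named, with each barrier counted from the minimum at the reactant end of the path. The bond orders are of Wiberg's kind, in the IAO basis. Looking at C4 and C8 and their bonds to the bridge, at 4% of the stretch of the path in which the bonds change the electronic energy at B3LYP-D3(BJ)/def2-SVP in the gas phase is 2.4 kcal/mol above the minimum at the reactant end of the path, with C4-N3 at 1.58 Å (bond order 0.86), N7-C8 at 1.55 Å (0.89). Where does the transition state lie? The transition state lies at 29% of the stretch of the path in which the bonds change. The blind forecast that the transition state would be early does not hold: the two breaking bonds have made 42% of their change in bond order at the transition state, on average: by that measure (under 40% early, over 60% late) it is central; where it lies on the way, in per cent of the stretch, is another measure. Do C4-N3 and N7-C8 change together or one after the other? The blind forecast that C4-N3 would change before N7-C8 along the path does not hold: along the path C4-N3 and N7-C8 change together. For the two bonds separately, C4-N3 reaches half of its change at 33% of the stretch of the path in which the bonds change, and N7-C8 reaches half of its change at 36% of that stretch.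

How high is the barrier? Computed, the climb comes out as a 12.1 kcal/mol barrier in electronic energy above the minimum at the reactant end of the path at ωB97M-V/def2-TZVP//B3LYP-D3(BJ)/def2-SVP in the gas phase. Beside it stands a 9.3 kcal/mol barrier in electronic energy above the minimum at the reactant end of the path at B3LYP-D3(BJ)/def2-SVP in the gas phase. The blind forecast of 14.0 kcal/mol for the barrier in electronic energy above the minimum at the reactant end of the path at B3LYP-D3(BJ)/def2-SVP in the gas phase was 4.7 kcal/mol too high. As for the profile, the blind forecast that the path would run in one stage holds: the path runs in one stage. Back at C4-N3 and N7-C8, at 50% of the stretch of the path in which the bonds change the electronic energy at B3LYP-D3(BJ)/def2-SVP in the gas phase is 3.1 kcal/mol above the minimum at the reactant end of the path, with C4-N3 at 2.04 Å (bond order 0.27), N7-C8 at 2.00 Å (0.30). The point at 50% of that stretch is not the path's end: its energy stands 38.0 kcal/mol above the minimum at the product end of the path. The calculation gives a reaction energy of -34.9 kcal/mol in electronic energy between the minima at the two ends of the path at B3LYP-D3(BJ)/def2-SVP in the gas phase.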